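The cyanomethyl member is drawn as `C[C:1](=[O:2])[N:6](C)[SiH2:5]CC#N>>C/[C:1]([O:2][SiH2:5]CC#N)=[N:6]\C`. On the left, Si5 carries two hydrogens and the cyanomethyl group and is bonded to N6. N6 also bears a methyl group and C1, while C1 bears a methyl group and is double-bonded to O2. Si5-O2 forms and Si5-N6 breaks, while N6-C1 rises to a double bond and C1-O2 drops to a single bond. The second member, `C[C:1](=[O:2])[N:6](C)[SiH2:5]C1CCCC1`, has a cyclopentyl group in place of the cyanomethyl group. The one change therefore sits directly on Si5, the atom that gains one bond and loses another. In the cyanomethyl group, a methylene carbon stands between Si5 and the cyano group. The cyclopentyl group is attached through a ring carbon.

The forecaster reasoned that a cyano group one carbon away would draw electron density out of Si5 and would stabilize the pentacoordinate arrangement at the transition state. It reasoned that the cyclopentyl group would donate electron density to Si5 and would make that arrangement less favorable. The compact cyanomethyl group should also interfere less with the approaching O2 than the branched ring. Both influences were thought to point the same way, with the electronic one expected to be the larger. The forecaster concluded that the cyanomethyl member would have the lower barrier, and it guessed a definite size for the gap.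

The level is ωB97M-V/def2-TZVP//B3LYP-D3(BJ)/def2-SVP in the gas phase, the energies are given in electronic energy and a barrier is counted from the minimum at the reactant end of the path, unless something else is named. The blind forecast that the cyanomethyl member would have the lower barrier holds: the barrier in electronic energy above the minimum at the reactant end of the path at ωB97M-V/def2-TZVP//B3LYP-D3(BJ)/def2-SVP in the gas phase for the cyanomethyl member, 9.7 kcal/mol, is lower than that for the cyclopentyl member, 13.2 kcal/mol. As for the size of the gap, the blind forecast of 3.0 kcal/mol for the gap by which the cyanomethyl member would lie below the other, both barriers taken in electronic energy above the minimum at the reactant end of the path at ωB97M-V/def2-TZVP//B3LYP-D3(BJ)/def2-SVP in the gas phase, came out 0.5 kcal/mol too small, which counts as a hit. In the calculation, the barrier in electronic energy above the minimum at the reactant end of the path at ωB97M-V/def2-TZVP//B3LYP-D3(BJ)/def2-SVP in the gas phase of the cyanomethyl member lies 3.5 kcal/mol below that of the cyclopentyl member.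

Bond orders are Wiberg bond orders in the IAO basis and charges are IAO charges, at B3LYP-D3(BJ)/def2-SVP. The bond to examine next is the new one at the atom that carries the varied group. For Si5-O2, the share of its change in bond order that Si5-O2 has made at the transition state of the cyclopentyl member, 58%, is smaller than that at the transition state of the cyanomethyl member, 64%. Within the cyanomethyl member, Si5-O2 is further along than Si5-N6 at the transition state of the cyanomethyl member. Turning to the breaking bond and the charges on the two heteroatoms, the two members are about the same in the share of its change in bond order that Si5-N6 has made, the charge on N6 and the charge on O2, all at the transition state. At Si5 itself, the charge on Si5 at the transition state of the cyanomethyl member, 0.95 e, is more positive than that at the transition state of the cyclopentyl member, 0.91 e. Along the path, the transition state is central in both members. At the product end, the reaction energy in electronic energy between the minima at the two ends of the path at ωB97M-V/def2-TZVP//B3LYP-D3(BJ)/def2-SVP in the gas phase for the cyclopentyl member, 4.8 kcal/mol, and that for the cyanomethyl member, 4.7 kcal/mol, are about the same.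

The method used for the geometries comes, on its own, to a barrier for the cyanomethyl member of 12.2 kcal/mol in electronic energy above the minimum at the reactant end of the path at B3LYP-D3(BJ)/def2-SVP in the gas phase. Beside it stands a barrier for the cyclopentyl member of 15.4 kcal/mol in electronic energy above the minimum at the reactant end of the path at B3LYP-D3(BJ)/def2-SVP in the gas phase.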